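`CO/[CH:3]=[CH:9]/[CH:7]=[CH2:1].O=C1OC(=O)[CH:2]=[CH:8]1`

Each diene in this series carries one group on C3, a terminal carbon of the diene, while the other terminal carbon, C1, is an unsubstituted methylene end. The group thus sits directly on a reacting atom. The partner in all twelve members is the same cyclic anhydride, `O=C1[CH:8]=[CH:2]C(=O)O1`, a five-membered ring in which C2 and C8 form the double bond and each of them bears a carbonyl carbon. The methoxy member illustrates the change: `CO/[CH:3]=[CH:9]/[CH:7]=[CH2:1].O=C1OC(=O)[CH:2]=[CH:8]1>>CO[C@@H:3]1[CH:9]=[CH:7][CH2:1][C@H:8]2C(=O)OC(=O)[C@@H:2]12`. Two bonds form, C1-C8 and C3-C2, and the reacting atoms make up a ring of six. In the same step C7-C9 rises to a double bond, while C1-C7, C9-C3 and C8-C2 each drop to a single bond.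

The members differ in the group on C3, and the atom that joins this group to C3 sorts them. Sulfur stands there in the methylthio and ethylthio members, `C=C/C=C/SC` and `C=C/C=C/SCC`. Oxygen stands there in the methoxy and acetoxy members, and the acetoxy oxygen is also bonded to a carbonyl carbon. A halogen atom stands there in the fluoro, chloro and bromo members, and a formally positive nitrogen in the nitro member, `C=C/C=C/[N+](=O)[O-]`. Carbon stands there in the remaining four. That carbon is a plain methyl carbon in the methyl member, bears an oxygen in the methoxymethyl member, bears three fluorine atoms in the trifluoromethyl member, and belongs to a three-membered ring in the cyclopropyl member.

From the structures one would expect the two carbonyl groups of the anhydride to pull electron density out of its double bond. The forecaster reasoned that the barrier would depend mainly on how well the group on C3 could push electron density into the diene. It reasoned that the sulfur groups would be the strongest donors through a conjugating lone pair, and that methylthio would stand marginally below ethylthio. Methoxy would follow as a hard but strong lone-pair donor. Cyclopropyl should come next by donation through its bent ring bonds, just ahead of methyl. The forecaster judged that acetoxy would come behind methyl with its lone pair partly drained into its own carbonyl. Methoxymethyl was expected to come next with an inductively withdrawing oxygen one atom away. The halogens would follow. The forecaster thought that polarizable bromine would help more than chlorine and that fluorine would be the worst halogen. The trifluoromethyl and nitro groups should give the highest barriers by fighting the anhydride for electron density, with nitro last.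

Energies are given in electronic energy at ωB97M-V/def2-TZVP//B3LYP-D3(BJ)/def2-SVP in the gas phase, unless something else is named, and a barrier is counted from the separated molecules. The members are compared by their exo transition states, and the endo ones are left out. The blind forecast that the barriers would rise in the order the methylthio member, the ethylthio member, the methoxy member, the cyclopropyl member, the methyl member, the acetoxy member, the methoxymethyl member, the bromo member, the chloro member, the fluoro member, the trifluoromethyl member and the nitro member does not hold: in rising order of the barrier in electronic energy above the separated molecules at ωB97M-V/def2-TZVP//B3LYP-D3(BJ)/def2-SVP in the gas phase: the methoxymethyl member, 11.4 kcal/mol; the acetoxy member, 13.0 kcal/mol, and the ethylthio member, 13.0 kcal/mol, and the methylthio member, 13.0 kcal/mol, and the methyl member, 13.1 kcal/mol, and the methoxy member, 13.3 kcal/mol, and the cyclopropyl member, 13.5 kcal/mol, about the same; the fluoro member, 15.8 kcal/mol, and the chloro member, 16.3 kcal/mol, and the bromo member, 16.4 kcal/mol, about the same; the nitro member, 18.6 kcal/mol, and the trifluoromethyl member, 18.8 kcal/mol, about the same. The computed barriers cover a range of 7.4 kcal/mol between the lowest and the highest value of the barrier in electronic energy above the separated molecules at ωB97M-V/def2-TZVP//B3LYP-D3(BJ)/def2-SVP in the gas phase in the series.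

How far have the two new bonds come at the transition state? Bond orders are Wiberg bond orders in the IAO basis, at B3LYP-D3(BJ)/def2-SVP. The transition state is early in all twelve members. In rising order of the share of its change in bond order that C1-C8 has made at the transition state: the nitro member, 35%, and the methoxymethyl member, 36%, and the trifluoromethyl member, 36%, and the fluoro member, 37%, and the cyclopropyl member, 38%, and the methyl member, 38%, and the acetoxy member, 39%, and the bromo member, 39%, and the chloro member, 39%, about the same; the methoxy member, 46%, and the ethylthio member, 49%, and the methylthio member, 49%, about the same. In rising order of the share of its change in bond order that C3-C2 has made at the transition state: the ethylthio member, 22%, and the methoxy member, 22%, and the methylthio member, 22%, about the same; the acetoxy member, 28%, and the cyclopropyl member, 29%, and the bromo member, 30%, and the chloro member, 30%, and the fluoro member, 30%, and the methyl member, 30%, and the methoxymethyl member, 31%, and the nitro member, 31%, and the trifluoromethyl member, 31%, about the same.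

Now the distances themselves, set by set. The sulfur-bound pair has 2.03 Å for C1-C8 and 2.54 Å for C3-C2 at the transition state of the methylthio member, and 2.03 Å for C1-C8 and 2.55 Å for C3-C2 at the transition state of the ethylthio member. C1-C8 is further along than C3-C2 at the transition state of the methylthio member, and at the transition state of the ethylthio member, C1-C8 is further along than C3-C2. With oxygen on C3 the optimised structures have 2.07 Å for C1-C8 and 2.52 Å for C3-C2 at the transition state of the methoxy member, and 2.17 Å for C1-C8 and 2.37 Å for C3-C2 at the transition state of the acetoxy member. At the transition state of the methoxy member, C1-C8 is further along than C3-C2. The halogen members come with 2.21 Å for C1-C8 and 2.32 Å for C3-C2 at the transition state of the fluoro member, 2.18 Å for C1-C8 and 2.34 Å for C3-C2 at the transition state of the chloro member, and 2.17 Å for C1-C8 and 2.34 Å for C3-C2 at the transition state of the bromo member. Among the carbon-bound groups the calculation finds 2.18 Å for C1-C8 and 2.35 Å for C3-C2 at the transition state of the methyl member, and 2.18 Å for C1-C8 and 2.36 Å for C3-C2 at the transition state of the cyclopropyl member. The other two carbon-bound groups have 2.21 Å for C1-C8 and 2.33 Å for C3-C2 at the transition state of the trifluoromethyl member, and 2.23 Å for C1-C8 and 2.32 Å for C3-C2 at the transition state of the methoxymethyl member. At the transition state of the methoxymethyl member, C1-C8 and C3-C2 are about equally far along. The group with nitrogen on C3 comes with 2.24 Å for C1-C8 and 2.28 Å for C3-C2 at the transition state of the nitro member. At the transition state of the nitro member, C1-C8 and C3-C2 are about equally far along.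

Does the C3-C2 distance at the transition state go along with the barrier here?

Among the twelve members, in twenty-five of the thirty pairs that differ in both, the lower barrier in electronic energy above the separated molecules at ωB97M-V/def2-TZVP//B3LYP-D3(BJ)/def2-SVP in the gas phase goes with the longer C3-C2 distance at the transition state, in the other five with the shorter; in seventeen further pairs the barrier differs though that distance does not.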